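What happens to the bonds in `CC(C)[N:2]=[N+:5]=[N-:9].FC(F)(F)[C:6]#[N:7]>>CC(C)[n:2]1[n:5][n:9][n:7][c:6]1C(F)(F)F`, and how high is the climb?

Two bonds have to form, N2-C6 and N9-N7, and none has to break: N5-N9 and C6-N7 stay in place as bonds of the new ring. The product holds a five-membered ring of four nitrogens and one carbon. N2 carries the isopropyl group, and C6 carries the trifluoromethyl group. The step drawn here, read from left to right, is a 1,3-dipolar cycloaddition of an organic azide to a nitrile. Partner A is `CC(C)[N:2]=[N+:5]=[N-:9]`, which bears N2, N5 and N9, and partner B is `[N:7]#[C:6]C(F)(F)F`, which bears C6 and N7.

That leaves several open questions for us. Is there an intermediate on the way? How long are the new bonds at the saddle point? Which partner gives electrons? What does it cost to bend each partner into shape?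

Take the path itself. The path runs in one stage. The saddle point has a single imaginary frequency of 394i cm-1, and its geometry has N2-C6 at 1.88 Å and N9-N7 at 2.23 Å at the transition state. At the other end of the path stand N2-C6 measuring 1.35 Å at the product end of the path and N9-N7 measuring 1.35 Å.

How far has each bond come? Here is the convention for that question: the charges are IAO charges and the bond orders are of Wiberg's kind, in the IAO basis, at B3LYP-D3(BJ)/def2-SVP. N2-C6 stands at 34% of its change in bond order at the transition state, and N9-N7 stands at 22% of its change in bond order. Two of the bonds that stay in the ring show a bond order of 2.19 for N5-N9 and a bond order of 2.48 for C6-N7. On average the two forming bonds stand at 28% of their change in bond order. This is an early transition state.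

Now turn to the electrons. The gap from the HOMO of partner B to the LUMO of partner A at B3LYP-D3(BJ)/def2-SVP, 10.0 eV, is larger than the gap from the HOMO of partner A to the LUMO of partner B at B3LYP-D3(BJ)/def2-SVP, 6.0 eV. On partner A, N2 carries -0.32 e on N2 at the reactant end of the path and -0.17 e on N2 at the transition state. On partner B, N7 carries -0.16 e on N7 at the reactant end of the path and -0.25 e on N7 at the transition state.

Next come the energies. Barriers are counted from the complex of the two partners; unless something else is named they are given in electronic energy, in the gas phase, at ωB97X-D/def2-TZVP//B3LYP-D3(BJ)/def2-SVP. The calculation puts the climb at a barrier of 22.4 kcal/mol in electronic energy above the complex of the two partners at ωB97X-D/def2-TZVP//B3LYP-D3(BJ)/def2-SVP in the gas phase.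

What does the bending cost? The electronic distortion energy of partner A at B3LYP-D3(BJ)/def2-SVP in the gas phase, 19.2 kcal/mol, is larger than that of partner B, 10.4 kcal/mol. Against that cost stands an electronic interaction energy of -18.3 kcal/mol between the two distorted partners at the transition state at B3LYP-D3(BJ)/def2-SVP in the gas phase.

Where does the step end? The path arrives at a reaction energy of -37.3 kcal/mol in electronic energy between the minima at the two ends of the path at ωB97X-D/def2-TZVP//B3LYP-D3(BJ)/def2-SVP in the gas phase.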